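`CC(=O)/[CH:5]=[N+:2](/C)[O-:4].O=C[CH:9]=[CH2:3]`

The ring in which the bonds change at the saddle point holds five atoms, C5, N2, O4, C3 and C9, and the labels on the reaction show where each one comes from: `CC(=O)/[CH:5]=[N+:2](/C)[O-:4].O=C[CH:9]=[CH2:3]>>CC(=O)[C@H:5]1[N:2](C)[O:4][CH2:3][C@H:9]1C=O`.

Three of these atoms come from the nitrone `CC(=O)/[CH:5]=[N+:2](/C)[O-:4]`. C5 carries a hydrogen and an acetyl group and is doubly bonded to N2. N2 also carries a methyl group and O4, and as drawn N2 bears the positive formal charge and O4 the negative one. The other two atoms come from acrolein `O=C[CH:9]=[CH2:3]`. C9 and C3 are joined by the carbon-carbon double bond; C9 carries the formyl group, and C3 is the methylene end.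

Each partner has two ends to offer. Which end meets which? The drawn product `CC(=O)[C@@H:5]1[C@H:9](C=O)[CH2:3][O:4][N:2]1C` has C5 bonded to C9 and O4 bonded to C3. The carbon with the acetyl group is therefore joined to the carbon with the formyl group, and the oxygen is joined to the methylene end.

Two bonds form in the same step, C5-C9 and O4-C3. C5-N2 drops to a single bond, and C9-C3 drops to a single bond. The product, as drawn, is a ring of five atoms: N2 is bonded to O4 and C5, O4 to C3, C3 to C9, and C9 to C5. The methyl group stays on N2, the acetyl group on C5 and the formyl group on C9, so the two carbonyl groups stand on neighbouring ring carbons. Their carbon-oxygen double bonds are drawn unchanged on both sides. C5 and C9 are stereocentres in the drawn product, and the product carries no formal charges.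

Each number in a solvent rests on single points at the gas-phase geometries, in electronic energy at B3LYP-D3(BJ)/def2-SVP, and is set against the gas phase; the barrier is counted from the complex of the two partners; up to 0.5 kcal/mol counts as about the same. The saddle point here is the exo one. The calculation gives this step a barrier of 11.0 kcal/mol in the gas phase. Acetonitrile raises the barrier by 1.2 kcal/mol in the conductor-like model and raises it by 0.9 kcal/mol in SMD. Toluene raises the barrier by 0.7 kcal/mol in the conductor-like model and raises it by 0.7 kcal/mol in SMD. Between the two solvents in the conductor-like model the barrier differs by 0.5 kcal/mol, which counts as about the same. By charge is meant the IAO charge. The labelled atoms are C5, N2 and O4 of the nitrone and C9 and C3 of acrolein, and at them C5-C9 forms, O4-C3 forms, C5-N2 drops to a single bond and C9-C3 drops to a single bond. The labelled atoms bear 0.29 e less charge, whatever its sign, at the transition state than at the reactant end of the path. In every 100 steps computed alike whose labelled atoms bear over 0.10 e less charge, signs aside, at the transition state, acetonitrile in the conductor-like model lowers the barrier in 31, raises it in 34 and leaves it about the same in 35: this step belongs to the 34 with the higher barrier; in SMD acetonitrile raises this step's barrier.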